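`C[C:5](C)=[N+:8]=[N-:6].C/[CH:9]=[CH:7]/[N+](=O)[O-]`

What has to be made and broken here: C5-C7, N6-C9, anything else? Read it off the reaction as drawn: `C[C:5](C)=[N+:8]=[N-:6].C/[CH:9]=[CH:7]/[N+](=O)[O-]>>C[C:5]1(C)[N:8]=[N:6][C@@H:9](C)[C@@H:7]1[N+](=O)[O-]`. As drawn, from left to right, this step is a 1,3-dipolar cycloaddition of a diazo compound to an alkene.

Start with the left-hand molecule, `C[C:5](C)=[N+:8]=[N-:6]`. What do you see? C5 carries two methyl groups and is double-bonded to N8, which bears the formal positive charge. N8 is double-bonded in turn to the terminal N6, which bears the formal negative charge. And the partner, `C/[CH:9]=[CH:7]/[N+](=O)[O-]`? It is an alkene drawn trans: C7 bears the nitro group and a hydrogen, C9 bears a methyl group and a hydrogen.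

Which atoms meet? Look at the ends of each unit: C5 and N6 are the ends of the three-atom diazo chain, and C7 and C9 are the ends of the alkene. C5 joins C7 in the new bond C5-C7, and N6 joins C9 in the new bond N6-C9, so two bonds form, each running from one molecule to the other. Does anything break outright? Nothing does. C5-N8 drops to a single bond, and C7-C9 drops to a single bond. The link between N8 and N6 is drawn double on both sides of the arrow.

What do you have on the right, then? You have a five-membered ring that holds that double bond between N8 and N6, and neither of these two atoms bears a formal charge now. C5 bears its two methyl groups in the ring, C7 its nitro group, C9 its methyl group, and C7 and C9 are drawn as stereocentres.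

Barriers from the complex of the two partners, in electronic energy, in the gas phase, on geometries optimised at B3LYP-D3(BJ)/def2-SVP. The two molecules first bind to a complex that lies 10.9 kcal/mol below them at B3LYP-D3(BJ)/def2-SVP; from the separated molecules the saddle point stands at 1.5 kcal/mol: the barriers here count from the complex, where the climb starts. The depth of the complex is no sharp number here: in a double-zeta basis close partners borrow each other's basis functions, and that lowers both the complex and the transition state by a few kcal/mol against the separated molecules. From B3LYP-D3(BJ)/def2-SVP to ωB97M-V/def2-TZVP this step's barrier goes from 12.4 kcal/mol to 12.7 kcal/mol: by +0.3 kcal/mol. Over 674 steps of the class, computed alike, that change has a median of +2.0 kcal/mol; its middle eight tenths run from +1.0 kcal/mol to +3.0 kcal/mol: this step lies under the lower end of that span. What to allow for on a next step of this class computed alike: 1.0 kcal/mol around the barrier at B3LYP-D3(BJ)/def2-SVP with the class's median added, as in eight of ten or more of these steps. For this step the sum is 14.4 kcal/mol and the barrier at ωB97M-V/def2-TZVP 12.7 kcal/mol: 1.7 kcal/mol apart, outside the allowance; taken as it is, the barrier at B3LYP-D3(BJ)/def2-SVP misses that at ωB97M-V/def2-TZVP by 0.3 kcal/mol; this step is one of the 674 steps counted.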